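`C[CH:9]=[O:1].OO[CH:4](O)[OH:7]`

Start with the ring: at the saddle point the reacting atoms C9, O1, H7, O7, C4 and H4 form a ring of six atoms. On the left side of the reaction stand `C[CH:9]=[O:1]`, with its carbonyl group C9-O1, and `OO[CH:4](O)[OH:7]`, where C4 carries H4 and O7 carries H7. Two hydrogens change partners in this step: H4 passes from C4 to C9, and H7 passes from O7 to O1. Two bonds form, C9-H4 and O1-H7. Two break, H4-C4 and H7-O7. C4-O7 rises to a double bond, and C9-O1 drops to a single bond. C4 keeps its hydroxyl group and its chain of two oxygens, and C9 keeps its methyl group. What comes out is `O=C(O)OO` and `CCO`.

The saddle point and the minima on both sides were optimised at B3LYP-D3(BJ)/def2-SVP. The levels M06-2X/def2-TZVP and ωB97M-V/def2-TZVP are single points on those structures. Note to self: what follows is electronic energy at B3LYP-D3(BJ)/def2-SVP in the gas phase wherever nothing else is named, with each barrier counted from the separated molecules.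

Two things to pin down for this saddle point. What does each move away from the geometry's own level do to the barrier? And how high is the barrier at each level?

Shifts come first. For the first of the two levels, in electronic energy in the gas phase, the change from B3LYP-D3(BJ)/def2-SVP to M06-2X/def2-TZVP//B3LYP-D3(BJ)/def2-SVP raises the barrier, counted from the separated molecules, by 10.2 kcal/mol. Taking the other one in turn, in electronic energy in the gas phase, the change from B3LYP-D3(BJ)/def2-SVP to ωB97M-V/def2-TZVP//B3LYP-D3(BJ)/def2-SVP raises the barrier, counted from the separated molecules, by 10.6 kcal/mol.

Now the height of the saddle point itself. Written out level by level, the barrier in electronic energy above the separated molecules in the gas phase, always with the saddle point and the minima on both sides as optimised at B3LYP-D3(BJ)/def2-SVP, comes to 18.3 kcal/mol at B3LYP-D3(BJ)/def2-SVP, 28.5 kcal/mol at M06-2X/def2-TZVP and 28.9 kcal/mol at ωB97M-V/def2-TZVP.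

What about the two ends of the step, with the molecules apart? How far do the two sides lie from each other at each level? The optimised structures have a reaction energy of -16.7 kcal/mol in electronic energy between the separate, relaxed molecules of the two sides at B3LYP-D3(BJ)/def2-SVP in the gas phase. Next comes a reaction energy of -15.7 kcal/mol in electronic energy between the separate, relaxed molecules of the two sides at M06-2X/def2-TZVP//B3LYP-D3(BJ)/def2-SVP in the gas phase. The last entry for my notes is a reaction energy of -16.1 kcal/mol in electronic energy between the separate, relaxed molecules of the two sides at ωB97M-V/def2-TZVP//B3LYP-D3(BJ)/def2-SVP in the gas phase.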